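`N#C[C-:2](C#N)[S+:6]=[C:8]1CCC[CH2:3]1`

Two cyano groups sit on C2, the carbon with the formal negative charge in the reactant, and C2 is bonded to S6, which bears the formal positive charge. S6 is joined by a double bond to C8, a member of a five-membered ring of carbon atoms. The ring neighbour of C8 on one side is C3, and C3 carries H3, the hydrogen that moves. The reaction as drawn is `N#C[C-:2](C#N)[S+:6]=[C:8]1CCC[CH2:3]1>>N#C[CH:2](C#N)[S:6][C:8]1=[CH:3]CCC1`. The step drawn here, read from left to right, is a 1,4-shift of a hydrogen in a thiocarbonyl ylide, from an alkyl group on one ylide carbon to the other ylide carbon, giving a vinyl sulfide.

Read from the two drawings, H3-C3 breaks and H3-C2 forms. C3-C8 rises to a double bond and C8-S6 drops to a single bond. The chain from C3 through C8 and S6 to C2 holds four atoms, and H3 leaves one end of it for the other. C2 keeps its two cyano groups and its bond to S6, and in the drawn product it carries the former H3 as well. The ring keeps its five atoms, and the drawn product bears no formal charge. The three remaining ring carbons are methylene groups on both sides of the arrow and take part in none of these bond changes.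

For all that comes next, unless the sentence names something else, read every energy as electronic energy at B3LYP-D3(BJ)/def2-SVP in the gas phase and every barrier as measured from the minimum at the reactant end of the path. The charges are IAO charges and the bond orders are of Wiberg's kind, in the IAO basis. The atoms to look at along the path are H3, C3 and C2. Once 49% of the stretch of the path in which the bonds change lies behind, the electronic energy at B3LYP-D3(BJ)/def2-SVP in the gas phase has come to 22.7 kcal/mol above the minimum at the reactant end of the path; H3-C2 measures 1.59 Å (bond order 0.32), H3-C3 measures 1.34 Å (0.54).

Where does the transition state lie? The transition state is reached at 52% of the stretch of the path in which the bonds change. How high does the path climb to reach it? The step has a barrier that comes to 22.9 kcal/mol in electronic energy above the minimum at the reactant end of the path at B3LYP-D3(BJ)/def2-SVP in the gas phase. Beside it stands a barrier that comes to 23.5 kcal/mol in electronic energy above the minimum at the reactant end of the path at ωB97M-V/def2-TZVP//B3LYP-D3(BJ)/def2-SVP in the gas phase. Is that transition state early, central or late by the bond orders of the changing bonds? Early or late is judged here by the bond orders: on average the two forming and breaking bonds have come 45% of their way at the transition state (early under 40%, late over 60%), which makes it central; the place on the way, in per cent of the stretch, is a second measure. Do H3-C3 and H3-C2 change one after the other, or as a pair? Along the path H3-C3 and H3-C2 change together. The path has a single stage. At which points of the stretch does each of the two bonds to H3 reach the middle of its change? H3-C3 is half changed at 53% of the stretch of the path in which the bonds change, and H3-C2 is half changed at 56% of that stretch.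

Then the bond to look at is H3-C2, and with it H3-C3. Once 96% of the stretch of the path in which the bonds change lies behind, the electronic energy at B3LYP-D3(BJ)/def2-SVP in the gas phase has come to 0.7 kcal/mol above the minimum at the reactant end of the path; H3-C2 measures 1.11 Å (bond order 0.82), H3-C3 measures 1.98 Å (0.04). The point at 96% of that stretch is not the path's end: its energy stands 14.0 kcal/mol above the minimum at the product end of the path. Overall the step has a reaction energy that comes to -13.3 kcal/mol in electronic energy between the minima at the two ends of the path at B3LYP-D3(BJ)/def2-SVP in the gas phase.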